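Start with what is drawn, before any energy. You have the nitrone `c1ccc([N+:5](=[CH2:9])[O-:1])cc1` and the alkyne `COB(OC)[C:2]#[CH:6]`. In the nitrone, C9 is a bare methylene end, double-bonded to N5. N5 carries the formal positive charge and a phenyl group, and O1 carries the formal negative charge. C9 and O1 are therefore the two ends that can make new bonds, and N5 sits between them. In the alkyne, C2 carries the dimethoxyboryl group and C6 carries a hydrogen, and a triple bond joins these two carbons.

What are your options? Each end of the nitrone needs a partner, and the triple bond can lie across it in two ways. Here is the first way, the substituted carbon at oxygen path: `c1ccc([N+:5](=[CH2:9])[O-:1])cc1.COB(OC)[C:2]#[CH:6]>>COB(OC)[C:2]1=[CH:6][CH2:9][N:5](c2ccccc2)[O:1]1`. Here C9-C6 forms and O1-C2 forms, and you arrive at `COB(OC)[C:2]1=[CH:6][CH2:9][N:5](c2ccccc2)[O:1]1`. On the substituted carbon at carbon path, C9-C2 forms and O1-C6 forms, and you arrive at `COB(OC)[C:2]1=[CH:6][O:1][N:5](c2ccccc2)[CH2:9]1`. Two bonds form on each path, and on each C9-N5 drops to a single bond and C2-C6 drops from a triple to a double bond. Each product holds a ring made of C9, N5, O1, C2 and C6.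

Which way should the dipole lie? Follow a forecaster who saw only these structures. The forecaster reasoned that the empty p orbital on boron would pull electron density toward C2. It expected C6 to be the more electrophilic terminus. The forecaster thought that O1 would be the more nucleophilic end and should bond to C6. That would leave C9 to bond to C2, where boron should stabilise a growing partial charge. The forecaster judged the other orientation a poorer pairing. The forecaster expected that the substituted carbon at carbon path would have the lower barrier, and it guessed how wide the gap would be.

For the energies from here on, the level is ωB97M-V/def2-TZVP//B3LYP-D3(BJ)/def2-SVP in the gas phase, the energies are given in electronic energy and a barrier is counted from the separated molecules, unless something else is named. The blind forecast that the substituted carbon at carbon path would have the lower barrier does not hold: the barrier in electronic energy above the separated molecules at ωB97M-V/def2-TZVP//B3LYP-D3(BJ)/def2-SVP in the gas phase on the substituted carbon at oxygen path, 5.1 kcal/mol, is lower than that on the substituted carbon at carbon path, 6.3 kcal/mol. On the width of the gap, the blind forecast of 3.0 kcal/mol for the gap by which the substituted carbon at carbon path would lie below the other, both barriers taken in electronic energy above the separated molecules at ωB97M-V/def2-TZVP//B3LYP-D3(BJ)/def2-SVP in the gas phase, came out 4.2 kcal/mol too large.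

Where does that leave the two paths? The substituted carbon at oxygen path is favoured over the substituted carbon at carbon path, of the paths computed. In the calculation, the barrier in electronic energy above the separated molecules at ωB97M-V/def2-TZVP//B3LYP-D3(BJ)/def2-SVP in the gas phase of the substituted carbon at oxygen path lies 1.2 kcal/mol below that of the substituted carbon at carbon path.

Now walk up to each saddle point and see what the new bonds look like. One note on the terms you will meet: the charges are IAO charges and the bond orders are of Wiberg's kind, in the IAO basis, at B3LYP-D3(BJ)/def2-SVP. The optimised structure on the substituted carbon at oxygen path has 2.04 Å for C9-C6 and 2.39 Å for O1-C2 at the transition state of the substituted carbon at oxygen path. At the transition state of the substituted carbon at oxygen path, C9-C6 is further along than O1-C2. Turn to the substituted carbon at carbon path, which shows 2.27 Å for C9-C2 and 1.99 Å for O1-C6 at the transition state of the substituted carbon at carbon path. At the transition state of the substituted carbon at carbon path, O1-C6 and C9-C2 are about equally far along. And how far along the whole path do these two structures stand? The transition state is early in both paths.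

What about the charges at the ends of the dipole? The two paths are about the same in the charge on C9 and the charge on O1, all at the transition state. Look then at the two carbons of the former triple bond. Remember that C6 is the partner of C9 on the substituted carbon at oxygen path, and C2 is the partner of C9 on the substituted carbon at carbon path. The substituted carbon at oxygen path has C6 with a charge of -0.21 e at the transition state of the substituted carbon at oxygen path and C2 with a charge of -0.11 e. The substituted carbon at carbon path has C2 with a charge of -0.21 e at the transition state of the substituted carbon at carbon path and C6 with a charge of -0.11 e.

And the two rings at the end of the paths? The reaction energy in electronic energy between the separate, relaxed molecules of the two sides at ωB97M-V/def2-TZVP//B3LYP-D3(BJ)/def2-SVP in the gas phase on the substituted carbon at carbon path, -51.2 kcal/mol, is lower than that on the substituted carbon at oxygen path, -48.8 kcal/mol.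

Finally, look at the same two saddle points with the method that gave their geometries: the barrier in electronic energy above the separated molecules at B3LYP-D3(BJ)/def2-SVP in the gas phase on the substituted carbon at oxygen path, -1.8 kcal/mol, is lower than that on the substituted carbon at carbon path, 1.6 kcal/mol.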